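Start with what the drawing alone allows. In `C1CCC([C@@H:7]2[N:6]=[CH:1][CH2:3]2)C1` a cyclopentyl ring and one hydrogen sit on C7, two hydrogens sit on C3, one hydrogen sits on C1, and N6 carries no substituent. The ring drawn has four atoms, one of them nitrogen, and its only double bond joins carbon to nitrogen. The step to examine is `C1CCC([C@@H:7]2[N:6]=[CH:1][CH2:3]2)C1>>C1CCC(/[CH:7]=[N:6]/[CH:1]=[CH2:3])C1`. The step drawn here, read from left to right, is a four-electron ring opening of a 1-azetine.

Comparing the two sides, C3-C7 breaks. C3-C1 rises to a double bond, N6-C7 rises to a double bond, and C1-N6 drops to a single bond. The cyclopentyl ring stays on C7 throughout, next to the bond that goes. What has to be known? How far must C3 and C7 part before the saddle point is reached? Do the three changes of bond order keep pace with that break? Does charge gather on either carbon? And what does the whole passage cost?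

Take the breaking bond. Along the path, the calculation has C3-C7 measuring 1.57 Å at the reactant end of the path and then C3-C7 measuring 2.11 Å at the transition state. Distance is one measure, and the bonding that remains is another. By bond order is meant the Wiberg bond order in the IAO basis, by charge the IAO charge, at B3LYP-D3(BJ)/def2-SVP. In those terms, C3-C7 has covered 44% of the way to its product bond order at the transition state.

What of the three bonds that change order? The saddle point carries C3-C1 with a bond order of 1.34, N6-C7 with a bond order of 1.31 and C1-N6 with a bond order of 1.60. Where does that place the structure between the two sides? This is a central transition state. Does anything halt the system on the way over? The path runs in one stage.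

Now the charge on the two carbons that separate. The optimised structures give C3 with a charge of -0.30 e at the reactant end of the path and C3 with a charge of -0.36 e at the transition state. The other end of the breaking bond has C7 with a charge of 0.02 e at the reactant end of the path and C7 with a charge of 0.05 e at the transition state.

How high is the climb, and how much does the answer hang on functional and basis set? Unless something else is named, an energy here is a free energy (harmonic, 1 M) at M06-2X/def2-TZVP on geometries from B3LYP-D3(BJ)/def2-SVP in the gas phase, and a barrier is counted from the reactant at its lowest located minimum. With the saddle point and the minima on both sides kept as optimised at B3LYP-D3(BJ)/def2-SVP, the barrier in free energy (harmonic, 1 M) above the reactant at its lowest located minimum in the gas phase comes to 29.0 kcal/mol at B3LYP-D3(BJ)/def2-SVP, 29.7 kcal/mol at B3LYP-D3(BJ)/6-31G(d), 27.5 kcal/mol at B3LYP-D3(BJ)/def2-TZVP, 33.4 kcal/mol at M06-2X/6-31G(d) and 31.5 kcal/mol at M06-2X/def2-TZVP.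

Does a surrounding medium alter the height? Going from the gas phase to a conductor-like polarizable continuum model of acetonitrile at B3LYP-D3(BJ)/def2-SVP, in electronic energy, moves the barrier, counted from the reactant at its lowest located minimum, by 0.3 kcal/mol, which counts as about the same.

One question remains: where does the step end? The open chain `C=C/N=C/C1CCCC1` comes out with a reaction energy of -9.5 kcal/mol in free energy (harmonic, 1 M) between the separate, relaxed molecules of the two sides at M06-2X/def2-TZVP//B3LYP-D3(BJ)/def2-SVP in the gas phase.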